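Student: When `C=C1NCNO1` falls apart into `C=N` and `C=C1NO1`, what happens to the bonds on the way, and how high is the hill?

Tutor: Let us begin at the reactant end, with the molecule as it is drawn. With labels it is `C=[C:9]1O[NH:2][CH2:6][NH:5]1`. It is a ring of five atoms. C9 carries a methylene group outside the ring and is bonded inside the ring to an oxygen and to N5. The oxygen is bonded to N2, N2 to the methylene carbon C6, and C6 to N5.

Now look at the products, `[NH:5]=[CH2:6]` and `C=[C:9]1O[NH:2]1`. N5 and C6 leave as one small molecule, and what remains is a ring of three atoms made of C9, the oxygen and N2. Reading the two sides against each other gives the list of changes. N2-C9 forms. N5-C9 breaks. C6-N2 breaks. C6-N5 rises to a double bond. At the transition state the reacting atoms N2, C6, N5 and C9 form a ring of four atoms.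

That leaves the open questions. Where do the atoms stand at the start of the stretch in which the bonds change? Where on that stretch does the transition state lie? Does C6-N2 go along with N2-C9, or is there an order between them? And how high is the barrier?

Two conventions are needed for what comes next. On energies, the level is B3LYP-D3(BJ)/def2-SVP in the gas phase and the energies are given in electronic energy, unless something else is named; a barrier is counted from the minimum at the reactant end of the path. On bonding, bond orders are Wiberg bond orders in the IAO basis.

Take a point close to the start of the stretch and look at the distance across the ring between N2 and C9, and at the two bonds that hold N5 and C6 in place. In the calculation, 3% into the stretch of the path in which the bonds change, the electronic energy at B3LYP-D3(BJ)/def2-SVP in the gas phase stands at 35.0 kcal/mol above the minimum at the reactant end of the path; N2-C9 is 1.91 Å long (bond order 0.08), N5-C9 is 1.53 Å long (0.98), C6-N2 is 1.45 Å long (1.00).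

Next, move on to the top of the path and look at the same three contacts again. There, 56% into that stretch the energy stands at 95.7 kcal/mol; N2-C9 is 1.50 Å long (bond order 0.78), N5-C9 is 2.05 Å long (0.37), C6-N2 is 1.67 Å long (0.66).

You can set those two points side by side yourself, bond by bond. On the question of sequence, the computed path says that along the path C6-N2 lags behind N2-C9.

What remains is the height of the hill. The optimised path has a 95.7 kcal/mol barrier in electronic energy above the minimum at the reactant end of the path at B3LYP-D3(BJ)/def2-SVP in the gas phase. With energies recomputed on the same geometries, the result is a 96.3 kcal/mol barrier in electronic energy above the minimum at the reactant end of the path at ωB97M-V/def2-TZVP//B3LYP-D3(BJ)/def2-SVP in the gas phase.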